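Before anything is believed, look at what is drawn. `C[N:5]=[N+:7]=[N-:3]` is a chain of three nitrogens: N5 carries the methyl group, N7 stands in the middle, and N3 at the far end bears no group. `Fc1cccc([C:8]#[CH:9])c1` has a carbon-carbon triple bond: C8 carries the fluorophenyl ring, with the fluorine set meta to that bond, and C9 carries a hydrogen. Each molecule has one reacting end with a group on it and one end without. That much needs no calculation. What has to be known next is how these ends can meet, and two ways were computed.

On the substituted carbon at substituted nitrogen path, `C[N:5]=[N+:7]=[N-:3].Fc1cccc([C:8]#[CH:9])c1>>C[n:5]1[n:7][n:3][cH:9][c:8]1-c1cccc(F)c1`, N5-C8 forms and N3-C9 forms. On the substituted carbon at terminal nitrogen path, `C[N:5]=[N+:7]=[N-:3].Fc1cccc([C:8]#[CH:9])c1>>C[n:5]1[n:7][n:3][c:8](-c2cccc(F)c2)[cH:9]1`, the pairing is crossed: N5-C9 forms and N3-C8 forms. Either way two new bonds close a ring of five atoms, and the products differ in where the groups land. `C[n:5]1[n:7][n:3][cH:9][c:8]1-c1cccc(F)c1` has the methyl-bearing N5 bonded to the aryl-bearing C8. The two groups stand on neighbouring ring atoms there. `C[n:5]1[cH:9][c:8](-c2cccc(F)c2)[n:3][n:7]1` has N5 bonded to C9, which bears a hydrogen, and C8 with its aryl ring bonded to N3. C9 stands between the two groups there. What the drawings cannot give is a height for either path, and that is the thing to be known.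

What should one expect from the drawings alone? The forecaster reasoned that the orbitals at the reacting ends would give a mild electronic preference for the substituted carbon at substituted nitrogen path. The forecaster argued that the methyl group and the aryl ring would be brought onto adjacent atoms on that path, and that the ring would have to twist out of conjugation. The forecaster thought that the other path would keep the ring coplanar and conjugated, and that this would bring a mild preference of its own. The forecaster judged that these two preferences would largely cancel. The forecaster expected that the two barriers would come out about the same, with the substituted carbon at terminal nitrogen path marginally lower.

Unless something else is named, an energy here is an electronic energy at ωB97M-V/def2-TZVP on geometries from B3LYP-D3(BJ)/def2-SVP in the gas phase and a barrier is counted from the separated molecules. On the order of the two barriers, the blind forecast that the two barriers would come out about the same does not hold: the barrier in electronic energy above the separated molecules at ωB97M-V/def2-TZVP//B3LYP-D3(BJ)/def2-SVP in the gas phase on the substituted carbon at substituted nitrogen path, 18.8 kcal/mol, is lower than that on the substituted carbon at terminal nitrogen path, 20.2 kcal/mol. The blind forecast of 0.6 kcal/mol for the gap between the two barriers in electronic energy above the separated molecules at ωB97M-V/def2-TZVP//B3LYP-D3(BJ)/def2-SVP in the gas phase came out 0.8 kcal/mol too small.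

Two checks are owed here: which name goes with the verdict, and how large the margin is. What does the calculation say of the pair as a whole? The substituted carbon at substituted nitrogen path is favoured over the substituted carbon at terminal nitrogen path, of the paths computed. And what exactly is the margin? The barrier in electronic energy above the separated molecules at ωB97M-V/def2-TZVP//B3LYP-D3(BJ)/def2-SVP in the gas phase of the substituted carbon at terminal nitrogen path lies 1.4 kcal/mol above that of the substituted carbon at substituted nitrogen path.

A barrier is one number, and a sceptic wants the other end of each path as well. Now the two end points. The reaction energy in electronic energy between the separate, relaxed molecules of the two sides at ωB97M-V/def2-TZVP//B3LYP-D3(BJ)/def2-SVP in the gas phase on the substituted carbon at substituted nitrogen path, -74.5 kcal/mol, is higher than that on the substituted carbon at terminal nitrogen path, -76.4 kcal/mol.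

The remaining questions concern the saddle points themselves. How much bonding is there at each of them? That needs a yardstick, and here the bond orders are of Wiberg's kind, in the IAO basis, at B3LYP-D3(BJ)/def2-SVP. Start with the path to `C[n:5]1[n:7][n:3][cH:9][c:8]1-c1cccc(F)c1`. N5-C8 has made 20% of its change in bond order at the transition state of the substituted carbon at substituted nitrogen path, and N3-C9 has made 24% of its change in bond order. Do those two figures mark a real difference between the new bonds? N3-C9 and N5-C8 are about equally far along at the transition state of the substituted carbon at substituted nitrogen path.

The same question goes to the crossed pairing, on the way to `C[n:5]1[cH:9][c:8](-c2cccc(F)c2)[n:3][n:7]1`. N5-C9 has made 23% of its change in bond order at the transition state of the substituted carbon at terminal nitrogen path, and N3-C8 has made 20% of its change in bond order. Once more the two figures have to be weighed. At the transition state of the substituted carbon at terminal nitrogen path, N5-C9 and N3-C8 are about equally far along.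

Where on the way from reactants to products do the two saddle points stand? The transition state is early in both paths. And can these bond measures tell the two paths apart? The two paths are about the same in the mean share of their change in bond order that the two forming bonds have made and the synchronicity, all at the transition state.

One last question: what do the two barriers come to on the method that made the geometries? The barrier in electronic energy above the separated molecules at B3LYP-D3(BJ)/def2-SVP in the gas phase on the substituted carbon at substituted nitrogen path, 13.3 kcal/mol, is lower than that on the substituted carbon at terminal nitrogen path, 14.8 kcal/mol.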